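The bonds to be made and broken stand in the reaction as drawn, `c1ccc([C:5]([O:9][CH2:2][CH:4]=[CH2:7])=[S:8])nc1>>c1ccc([C:5](=[O:9])[S:8][CH2:7][CH:4]=[CH2:2])nc1`: S8-C7 forms and O9-C2 breaks. The step drawn here, read from left to right, is a [3,3] rearrangement of an O-allylic thiono compound to the S-allylic thiolo compound, drawn as one step. The reactant is `[CH2:7]=[CH:4][CH2:2][O:9][C:5](=[S:8])c1ccccn1`. Its carbon C5 is bonded to S8, to O9 and to a pyridine ring, at the ring carbon next to the ring nitrogen. S8 is doubly bonded to C5 and has no other partner, while O9 links C5 to an allyl chain. In that chain, C2 is the methylene bonded to O9, C4 bears one hydrogen, and C7 is the terminal methylene, doubly bonded to C4. The product is `[CH2:2]=[CH:4][CH2:7][S:8][C:5](=[O:9])c1ccccn1`. At the carbon C5, C5-O9 rises to a double bond and S8-C5 drops to a single bond. In the chain, C2-C4 rises to a double bond and C4-C7 drops to a single bond. C7 is now the methylene bonded to S8, and C2 is the terminal methylene. The level is B3LYP-D3(BJ)/def2-SVP throughout, and the kind of energy is electronic; nothing was optimised in a solvent model: the gas-phase geometries are kept, and the energy in such a model is computed on them as they are; as its zero a barrier has the reactant at its lowest located minimum. In the gas phase this step's barrier is 28.1 kcal/mol; in a conductor-like polarizable continuum model of acetonitrile it is 26.3 kcal/mol, and the shift is -1.8 kcal/mol. In the class as counted, 367 steps, the barrier shifts by a median of -1.6 kcal/mol, in eight of ten steps by -2.5 kcal/mol to -0.5 kcal/mol; this step belongs to those counted and lies within that span. As for a further step of this class, the barrier in the gas phase less 1.6 kcal/mol serves as the estimate of the one in the conductor-like model of acetonitrile, plus or minus 1.1 kcal/mol (so far does the span reach from its median); the margin tells how well the one medium's barrier can stand in for the other's, nothing on the continuum model's accuracy; more than half of the median shift is margin here (1.1 kcal/mol of 1.6 kcal/mol): the direction carries to a further step, the size much less so. For the step at hand, 28.1 kcal/mol less 1.6 kcal/mol gives 26.5 kcal/mol; computed in the conductor-like model of acetonitrile, the barrier is 26.3 kcal/mol, so that 0.2 kcal/mol lies between the two, inside the margin; without the 1.6 kcal/mol of the rule the gap is 1.8 kcal/mol.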